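I start with what is drawn: `CCC[C:7]#[N+:4][CH-:3]/[C:5](C)=[N:6]/CC>>CCC[c:7]1[n:4][cH:3][c:5](C)[n:6]1CC`. C7 carries a propyl chain and is triple-bonded to N4, which bears the positive formal charge. C3 bears the negative formal charge and one hydrogen, and it sits between N4 and C5. C5 carries a methyl group and is double-bonded to N6. N6 carries an ethyl group. So the open chain has C7 at one end and N6 at the other. C7-N6 forms, and a ring closes. The product has a five-membered ring and, as drawn, carries no formal charges. C5-N6 drops to a single bond, and C7-N4 drops from a triple to a double bond. C3-C5 gains double-bond character. As drawn, from left to right, this step is a ring closure of a C-imidoyl nitrile ylide to an imidazole.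

Three things are open. How high is the barrier? What happens to that number as I go from one kind of energy to the next? From where do I count it?

I fix my terms now. The setting, unless another is named: electronic energy, ωB97M-V/def2-TZVP//B3LYP-D3(BJ)/def2-SVP, the gas phase, with a barrier measured from the reactant at its lowest located minimum. The saddle point stands at a barrier that comes to 0.9 kcal/mol above the reactant at its lowest located minimum, in electronic energy at ωB97M-V/def2-TZVP//B3LYP-D3(BJ)/def2-SVP in the gas phase. That is my base number, and I hold on to it.

Now I walk through the kinds of energy, one at a time. Zero-point energy is the vibrational energy that a molecule keeps even at the bottom of its potential well. Taking that term in, I write down a barrier that comes to 0.7 kcal/mol above the reactant at its lowest located minimum, in electronic energy with zero-point energy at ωB97M-V/def2-TZVP//B3LYP-D3(BJ)/def2-SVP in the gas phase. Enthalpy comes next, with a barrier that comes to 0.2 kcal/mol above the reactant at its lowest located minimum, in enthalpy at ωB97M-V/def2-TZVP//B3LYP-D3(BJ)/def2-SVP in the gas phase. Then I turn to free energy and note a barrier that comes to 1.6 kcal/mol above the reactant at its lowest located minimum, in free energy (harmonic, 1 atm) at ωB97M-V/def2-TZVP//B3LYP-D3(BJ)/def2-SVP in the gas phase. The treatment of low modes is the next thing to vary. With that treatment I have a barrier that comes to 1.2 kcal/mol above the reactant at its lowest located minimum, in free energy (low modes after Grimme, 1 atm) at ωB97M-V/def2-TZVP//B3LYP-D3(BJ)/def2-SVP in the gas phase. The standard state remains. Changing it gives a barrier that comes to 1.6 kcal/mol above the reactant at its lowest located minimum, in free energy (harmonic, 1 M) at ωB97M-V/def2-TZVP//B3LYP-D3(BJ)/def2-SVP in the gas phase. I make the same change for the low-mode treatment and note a barrier that comes to 1.2 kcal/mol above the reactant at its lowest located minimum, in free energy (low modes after Grimme, 1 M) at ωB97M-V/def2-TZVP//B3LYP-D3(BJ)/def2-SVP in the gas phase.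

Now the zero. This step has one molecule on the left, and every barrier so far starts from the reactant at its lowest located minimum. The minimum at the reactant end of the path is a starting point of its own. Counting from there, I write down a barrier that comes to 0.9 kcal/mol above the minimum at the reactant end of the path, in electronic energy at ωB97M-V/def2-TZVP//B3LYP-D3(BJ)/def2-SVP in the gas phase.

Last, I look at where the step leads. The step shows a reaction energy that comes to -59.2 kcal/mol between the minima at the two ends of the path, in electronic energy at B3LYP-D3(BJ)/def2-SVP in the gas phase. I close on a reaction energy that comes to -66.3 kcal/mol between the minima at the two ends of the path, in electronic energy at ωB97M-V/def2-TZVP//B3LYP-D3(BJ)/def2-SVP in the gas phase.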